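Start with what the drawings show. Both `C[c:6]1[n:3][n:1][n:5](-c2ccccc2Cl)[n:7]1` and `COc1cccc(-[n:5]2[n:1][n:3][c:6](C)[n:7]2)c1` are five-membered rings of four nitrogens and one carbon, with a methyl group on C6 and an aryl group on N5. Two bonds must break, N5-N1 and C6-N3. N1 and N3 leave as dinitrogen, and C6, N7 and N5 remain in the product, which in the 2-chlorophenyl case is `C[C:6]#[N+:7][N-:5]c1ccccc1Cl`. The one change sits on N5, an atom that loses a bond: 2-chlorophenyl in one member, 3-methoxyphenyl in the other. The chlorine stands on the ring carbon next to the one bonded to N5, and the methoxy group stands one ring carbon further out.

What has to be known first is what such a change should do. The forecaster reasoned that N5 changes its character most along the path and that the aryl group would decide the difference. It expected the chlorine to pull electron density out of N5 and to help N5 carry a growing negative charge. The forecaster thought that the ortho chlorine would twist the aryl group out of the plane of the ring and that this would raise the energy of the reactant. The forecaster judged that the 3-methoxyphenyl group would act on N5 nearly as a plain phenyl group. The forecaster concluded that the 2-chlorophenyl member would have the lower barrier, and it guessed the size of the gap.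

Barriers are counted from the minimum at the reactant end of the path; unless something else is named they are given in electronic energy, in the gas phase, at ωB97M-V/def2-TZVP//B3LYP-D3(BJ)/def2-SVP. On the ranking of the pair, the blind forecast that the 2-chlorophenyl member would have the lower barrier holds: the barrier in electronic energy above the minimum at the reactant end of the path at ωB97M-V/def2-TZVP//B3LYP-D3(BJ)/def2-SVP in the gas phase for the 2-chlorophenyl member, 44.7 kcal/mol, is lower than that for the 3-methoxyphenyl member, 46.8 kcal/mol. The blind forecast of 1.5 kcal/mol for the gap by which the 2-chlorophenyl member would lie below the other, both barriers taken in electronic energy above the minimum at the reactant end of the path at ωB97M-V/def2-TZVP//B3LYP-D3(BJ)/def2-SVP in the gas phase, came out 0.6 kcal/mol too small, which counts as a hit.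

Taking the step from the 2-chlorophenyl group to the 3-methoxyphenyl group on N5, the calculation finds that the barrier in electronic energy above the minimum at the reactant end of the path at ωB97M-V/def2-TZVP//B3LYP-D3(BJ)/def2-SVP in the gas phase of the 3-methoxyphenyl member lies 2.1 kcal/mol above that of the 2-chlorophenyl member.

Now the saddle point itself. Does the group on N5 alter how far N5-N1 has come, the bond at the atom that carries it? And what of C6-N3, and of the charges on the reacting atoms? The charges are IAO charges and the bond orders are of Wiberg's kind, in the IAO basis, at B3LYP-D3(BJ)/def2-SVP. The two members are about the same in the share of its change in bond order that C6-N3 has made, the share of its change in bond order that N5-N1 has made, the charge on C6, the charge on N5, the charge on N1 and the charge on N3, all at the transition state.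

Where on the path does the saddle point sit? The transition state is late in both members.

And where does the step end? In the calculation, the reaction energy in electronic energy between the minima at the two ends of the path at ωB97M-V/def2-TZVP//B3LYP-D3(BJ)/def2-SVP in the gas phase for the 3-methoxyphenyl member, 20.1 kcal/mol, is higher than that for the 2-chlorophenyl member, 18.1 kcal/mol.

How far does the gap hang on the method? The calculation also has a barrier of 35.5 kcal/mol in electronic energy above the minimum at the reactant end of the path at B3LYP-D3(BJ)/def2-SVP in the gas phase for the 2-chlorophenyl member, and next to it a barrier of 39.3 kcal/mol in electronic energy above the minimum at the reactant end of the path at B3LYP-D3(BJ)/def2-SVP in the gas phase for the 3-methoxyphenyl member.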